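The bonds that have to be made and broken are read off the labelled atoms of `CC[CH:7]=[N+:5]=[N-:8].c1coc(C[C:6]#[CH:4])n1>>CC[C@@H:7]1[N:5]=[N:8][CH:4]=[C:6]1Cc1ncco1`. As drawn, from left to right, this step is a 1,3-dipolar cycloaddition of a diazo compound to an alkyne. The new bonds are C7-C6 and N8-C4, each joining an end of the diazo unit to an end of the alkyne. No bond breaks outright: C7-N5 drops to a single bond, and C6-C4, a triple bond in the alkyne, is a double bond in the product. In the diazo compound `CC[CH:7]=[N+:5]=[N-:8]`, C7 carries an ethyl group and one hydrogen and is double-bonded to N5, which bears the formal positive charge; N8, at the end of the chain, bears the formal negative charge. The alkyne `[CH:4]#[C:6]Cc1ncco1` is terminal: C4 carries one hydrogen and C6 carries a methylene group. That methylene group links to the oxazole ring at the carbon between its oxygen and its nitrogen. The product `CC[C@@H:7]1[N:5]=[N:8][CH:4]=[C:6]1Cc1ncco1` has no formal charges and holds a ring of five atoms, running C7, N5, N8, C4, C6. C7 has four single bonds, to the ethyl group, hydrogen, N5 and C6, and is a stereocentre, drawn as one configuration. C4 and C6 are the two alkene carbons of the ring. The comparison is of electronic energies in the gas phase; a reaction energy is the difference between the separate, relaxed molecules of the two sides; both levels are run on one set of geometries, from B3LYP-D3(BJ)/def2-SVP. This step's reaction energy is -59.4 kcal/mol at B3LYP-D3(BJ)/def2-SVP and -53.2 kcal/mol at B3LYP-D3(BJ)/def2-TZVP; that is a shift of +6.2 kcal/mol. For this class (479 counted steps), the shift has a median of +5.4 kcal/mol, eight of ten from +4.5 kcal/mol to +7.5 kcal/mol; this step is among those counted and lies inside that span. On a further step of the class, the estimate of the reaction energy at B3LYP-D3(BJ)/def2-TZVP is the value at B3LYP-D3(BJ)/def2-SVP plus 5.4 kcal/mol, give or take 2.1 kcal/mol, as far as that span reaches from the median; the margin is on the shift between the two levels alone, not on how accurate either level is. Worked on this step, -59.4 kcal/mol plus 5.4 kcal/mol makes -54.0 kcal/mol, against -53.2 kcal/mol at B3LYP-D3(BJ)/def2-TZVP; the two values lie 0.8 kcal/mol apart, inside the margin.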